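Take nothing on trust, and start from the drawing. In `CO[c:5]1[cH:8][cH:1]oc(=O)[cH:7]1` a methoxy group sits on C5, which stands between C7 and C8; C7 is also bonded to the carbonyl carbon, and C1 to the ring oxygen. In `CS[C:3]#[C:6]C` a methylthio group sits on C3 and a methyl group on C6. The drawn product is `CO[C:5]1=[CH:8][C@@H:1]2OC(=O)[C@H:7]1[C:6](C)=[C:3]2SC`, and its two new bonds are C7-C6 and C1-C3.

The step drawn here, read from left to right, is a Diels-Alder reaction of a 2-pyrone with an alkyne.

From these structures one would expect a path in one stage, with both bonds forming through a single transition state. The forecaster reasoned that the methylthio group on C3 would make C6 the more nucleophilic alkyne end. It expected C7-C6 to be the more advanced contact, with C1-C3 lagging because C3 would be the less nucleophilic end. The forecaster thought the ring oxygen next to C1 would pull density away from that terminus. The forecaster argued that an alkyne would be a poorer dienophile than an alkene and that the pyrone would give up stabilisation. It expected the donor groups on both partners to help only moderately. The transition state should lie roughly midway between the two ends, with both new bonds partially formed.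

Now the path itself. Barriers are counted from the complex of the two partners; unless something else is named they are given in electronic energy, in the gas phase, at B3LYP-D3(BJ)/def2-SVP. The bond orders are of Wiberg's kind, in the IAO basis.

How far apart do C7 and C6 stand, and C1 and C3, near the start of the stretch? 2% into the stretch of the path in which the bonds change, the electronic energy at B3LYP-D3(BJ)/def2-SVP in the gas phase stands at 19.5 kcal/mol above the complex of the two partners; C7-C6 is 2.68 Å long (bond order 0.05), C1-C3 is 2.61 Å long (0.06).

Where, then, is the saddle point? The transition state lies at 40% of the stretch of the path in which the bonds change.

And how do the two new bonds compare there? At the transition state, C1-C3 and C7-C6 are about equally far along.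

The blind forecast that the transition state would be central does not hold: judged by how far the bond changes have come at the transition state, 33% on average (under 40% early, over 60% late), the transition state is early; the per cent of the stretch says where it lies on the way, which is another measure.

How high is the climb to that saddle point? The calculation gives a 31.0 kcal/mol barrier in electronic energy above the complex of the two partners at ωB97M-V/def2-TZVP//B3LYP-D3(BJ)/def2-SVP in the gas phase. The path's own figure is a 29.6 kcal/mol barrier in electronic energy above the complex of the two partners at B3LYP-D3(BJ)/def2-SVP in the gas phase. The blind forecast of 24.0 kcal/mol for the barrier in electronic energy above the complex of the two partners at B3LYP-D3(BJ)/def2-SVP in the gas phase came out 5.6 kcal/mol too low.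

At what point of the stretch does each new bond reach the middle of its change? C7-C6 reaches half of its change at 54% of the stretch of the path in which the bonds change, and C1-C3 reaches half of its change at 50% of that stretch.

Does one of the two bonds change before the other? The blind forecast that C7-C6 would change before C1-C3 along the path stays open: the calculation does not settle it.

As for the shape of the path, the forecast that the path would run in one stage holds: along the path the bonds change in one stage.

What lengths do C7-C6 and C1-C3 reach near the close of the stretch? 96% into the stretch of the path in which the bonds change, the electronic energy at B3LYP-D3(BJ)/def2-SVP in the gas phase stands at 10.0 kcal/mol below the complex of the two partners; C7-C6 is 1.66 Å long (bond order 0.88), C1-C3 is 1.61 Å long (0.93).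

At 96% of that stretch the path is not yet at its end: the energy there lies 14.8 kcal/mol above the minimum at the product end of the path. The whole step comes with a -24.8 kcal/mol reaction energy in electronic energy between the minima at the two ends of the path at B3LYP-D3(BJ)/def2-SVP in the gas phase.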